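What barrier does the step `C=[CH:7]/[CH:3]=[CH:4]/N.C#[CH:1]>>C#[C:1][CH2:3][CH:4](N)[CH:7]=C` face, and what does its transition state look like?

On first sight of the structures the forecaster thought that this step would be neither a plain cycloaddition nor a clean ene reaction. Partner A is `C=[CH:7]/[CH:3]=[CH:4]/N`, which bears C3, C4 and C7, and partner B is `C#[CH:1]`, which bears C1 and H1. As drawn, C3 carries the vinyl group through C7, and C4 carries the amino group. In the product, C3 carries C1 and the former H1, while C4 carries both the amino group and the vinyl group. C1-H1 breaks, C3-H1 and C3-C1 form, C3-C7 breaks, C4-C7 forms and C4-C3 drops to a single bond.

The forecaster pictured the alkyne terminus as inserting into the diene in one concerted motion. It reasoned that the amino group would push electron density into the diene and would make C3 the site that accepts the hydrogen. The forecaster argued that the same group would stabilise positive character at C4 during the vinyl shift. It judged the carbon-hydrogen bond of the alkyne to be among the strongest of its type. The forecaster reasoned that a vinyl shift coupled to hydrogen transfer would demand a heavily distorted geometry, and it concluded that the cost would exceed that of any ordinary pericyclic step.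

The geometry was reasoned in the same way. The forecaster expected C3-C1 to be only partly made, since hydrogen transfer and bond formation at one alkyne terminus could not both be advanced. The forecaster pictured C7 bridging C3 and C4 roughly symmetrically, and it expected C4-C7 to be somewhat shorter than C3-C1. The forecaster concluded that the changing bonds would be comparably advanced, and that the transition state would be central.

Now to the calculation. For the energies, barriers are counted from the separated molecules; unless something else is named they are given in electronic energy, in the gas phase, at ωB97M-V/def2-TZVP//B3LYP-D3(BJ)/def2-SVP. The path crosses a saddle point with a single imaginary frequency of 598i cm-1. The 94.3 kcal/mol of electronic energy to distort partner A, the 4.9 kcal/mol of electronic energy to distort partner B and the electronic interaction energy of -9.4 kcal/mol between them add up to the barrier of 89.8 kcal/mol in electronic energy above the separated molecules at B3LYP-D3(BJ)/def2-SVP in the gas phase. For the step as a whole the calculation gives a barrier in electronic energy above the separated molecules at ωB97M-V/def2-TZVP//B3LYP-D3(BJ)/def2-SVP in the gas phase that comes to 87.6 kcal/mol, and the blind forecast of 68.0 kcal/mol for the barrier in electronic energy above the separated molecules at ωB97M-V/def2-TZVP//B3LYP-D3(BJ)/def2-SVP in the gas phase came out 19.6 kcal/mol too low.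

The geometry comes next. The optimised structure has C4-C7 measuring 1.53 Å at the transition state, and for comparison C4-C7 measuring 1.51 Å at the product end of the path. The blind forecast of 2.05 Å for C4-C7 at the transition state came out 0.52 Å too long. On the other side of C7 the path runs from C3-C7 measuring 1.45 Å at the reactant end of the path to C3-C7 measuring 2.25 Å at the transition state. C7 thus sits less symmetrically than the forecaster pictured, much closer to C4 than to C3. The bond to the alkyne carbon shows C3-C1 measuring 1.46 Å at the product end of the path and C3-C1 measuring 2.22 Å at the transition state. The forecast of 2.20 Å for C3-C1 came out 0.02 Å too short, which counts as a hit. At the hydrogen, the path starts from C1-H1 measuring 1.08 Å at the reactant end of the path and comes to C1-H1 measuring 1.19 Å at the transition state. The other bond to H1 shows C3-H1 measuring 1.45 Å and C3-H1 measuring 1.10 Å at the product end of the path. Turning to the motion at the saddle point, C3-H1 makes up 63% of the stretching of the several forming and breaking bonds in the imaginary mode, and C1-H1 makes up 20% of the stretching of the several forming and breaking bonds in the imaginary mode.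

How far has each bond come? Here the charges are IAO charges and the bond orders are of Wiberg's kind, in the IAO basis, at B3LYP-D3(BJ)/def2-SVP. C4-C7 has covered 93% of the way to its product bond order at the transition state, and C3-C7 has covered 91% of the way to its product bond order. On the alkyne end, C3-C1 has covered 34% of the way to its product bond order, and C1-H1 has covered 35% of the way to its product bond order. For the hydrogen's new bond, C3-H1 has covered 34% of the way to its product bond order. The changing bonds are thus less evenly advanced than the forecaster expected, with C4-C7 and C3-C7 well ahead of the others. Over the whole step, the several forming and breaking bonds have made 57% of their change in bond order on average. The blind forecast that the transition state would be central holds: the saddle point is central.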